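Begin with what the drawing alone can tell. The reaction of the trifluoromethyl member is `FC(F)(F)[C:10]([CH:3]=[C:1]=[O:9])=[O:7].C1C[C:8](=[O:6])C1>>FC(F)(F)[C:10]1=[CH:3][C:1](=[O:9])[O:6][C:8]2(CCC2)[O:7]1`. The ketone `O=C1CCC1` is common to both reactions. The other partner is a ketene whose C3 carries a carbonyl carbon, C10, and C10 bears O7 and the group that varies. In the second member that partner is `[O:9]=[C:1]=[CH:3][C:10](=[O:7])c1ccc(Cl)cc1`, with a 4-chlorophenyl group on C10 in place of the trifluoromethyl group.

What must happen to these atoms? The two new bonds are O7-C8 and C1-O6. The product holds a new six-membered ring. C10-C3 rises to a double bond, and O7-C10 drops to a single bond, as do C3-C1 and C8-O6. So the varied group stands on an atom that forms no new bond, directly next to O7, which does.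

From these structures alone, what would one expect? The forecaster reasoned that the trifluoromethyl group would draw electron density out of the whole chain and leave C1 hungrier for the lone pair of O6. It expected the 4-chlorophenyl group to conjugate with the carbonyl at C10 and to make C1 less hungry. The forecaster concluded that the trifluoromethyl member would have the lower barrier. It also guessed a size for the gap.

Energies need a convention: barriers are counted from the separated molecules; unless something else is named they are given in electronic energy, in the gas phase, at ωB97M-V/def2-TZVP//B3LYP-D3(BJ)/def2-SVP. On the order of the two barriers: the blind forecast that the trifluoromethyl member would have the lower barrier holds: the barrier in electronic energy above the separated molecules at ωB97M-V/def2-TZVP//B3LYP-D3(BJ)/def2-SVP in the gas phase for the 4-chlorophenyl member, 2.5 kcal/mol, is higher than that for the trifluoromethyl member, 0.5 kcal/mol. The blind forecast of 3.0 kcal/mol for the gap by which the trifluoromethyl member would lie below the other, both barriers taken in electronic energy above the separated molecules at ωB97M-V/def2-TZVP//B3LYP-D3(BJ)/def2-SVP in the gas phase, came out 1.0 kcal/mol too large, which counts as a hit. Stated from one member to the other, the barrier in electronic energy above the separated molecules at ωB97M-V/def2-TZVP//B3LYP-D3(BJ)/def2-SVP in the gas phase of the 4-chlorophenyl member lies 2.0 kcal/mol above that of the trifluoromethyl member.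

What has to be known next is what each transition state looks like, bond by bond. The charges are IAO charges and the bond orders are of Wiberg's kind, in the IAO basis, at B3LYP-D3(BJ)/def2-SVP. The group stands on C10, and O7 sits beside it. The bond to ask about now is O7-C8, and with it the carbons C8 and C1. The two members are about the same in the share of its change in bond order that O7-C8 has made, the charge on C1 and the charge on C8, all at the transition state. Does O7 itself carry the same charge in both? The charge on O7 at the transition state of the trifluoromethyl member, -0.45 e, is more positive than that at the transition state of the 4-chlorophenyl member, -0.48 e. What of the ketone oxygen at the other end? The calculation has a charge of -0.33 e on O6 at the transition state of the trifluoromethyl member beside a charge of -0.35 e on O6 at the transition state of the 4-chlorophenyl member.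

That leaves C1-O6. What share of its change has it made? The share of its change in bond order that C1-O6 has made at the transition state of the 4-chlorophenyl member, 32%, is smaller than that at the transition state of the trifluoromethyl member, 38%. And how do the two new bonds stand to each other within one structure? At the transition state of the trifluoromethyl member, O7-C8 is less advanced than C1-O6. Is the saddle point near the reactants or near the product? The transition state is early in both members.

Where does the step end? The reaction energy in electronic energy between the separate, relaxed molecules of the two sides at ωB97M-V/def2-TZVP//B3LYP-D3(BJ)/def2-SVP in the gas phase for the trifluoromethyl member, -29.1 kcal/mol, and that for the 4-chlorophenyl member, -29.3 kcal/mol, are about the same.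

One question remains: what do the barriers look like at the level of the geometries themselves? The barrier in electronic energy above the separated molecules at B3LYP-D3(BJ)/def2-SVP in the gas phase for the 4-chlorophenyl member, -2.9 kcal/mol, is higher than that for the trifluoromethyl member, -4.7 kcal/mol.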